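`c1ccc(N2CC[C:1](=[O+:4][O-:6])CC2)cc1`

The bonds to make and change both sit at C1 in `c1ccc(N2CC[C:1](=[O+:4][O-:6])CC2)cc1>>c1ccc(N2CC[C:1]3(CC2)[O:6][O:4]3)cc1`: C1-O6 forms, and C1-O4 drops to a single bond. On the left, C1 is a ring carbon double-bonded to O4, O4 carries the plus charge, and O6 hangs on O4 with the minus charge. On the right both charges are gone. The product has a three-membered ring of one carbon and two oxygens, and that carbon is also a member of a six-membered ring holding one nitrogen, which bears a phenyl group. The two oxygens are bonded to each other on both sides of the arrow, and the nitrogen and the phenyl group keep their bonds as drawn.

As drawn, from left to right, this step is a closure of a carbonyl oxide to a dioxirane.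

A chemist planning around this step wants a number for it. How high is the climb from left to right? Does the answer change with the kind of energy being quoted? And from which point on the path does the count begin?

Unless something else is named, an energy here is an electronic energy at ωB97M-V/def2-TZVP on geometries from B3LYP-D3(BJ)/def2-SVP in the gas phase and a barrier is counted from the reactant at its lowest located minimum. In the calculation, this step has a 19.4 kcal/mol barrier in electronic energy above the reactant at its lowest located minimum at ωB97M-V/def2-TZVP//B3LYP-D3(BJ)/def2-SVP in the gas phase.

Zero-point energy is the energy of vibration that a molecule keeps even in its lowest state. With this term counted, the step has an 18.4 kcal/mol barrier in electronic energy with zero-point energy above the reactant at its lowest located minimum at ωB97M-V/def2-TZVP//B3LYP-D3(BJ)/def2-SVP in the gas phase. Enthalpy comes next, and there the step has an 18.2 kcal/mol barrier in enthalpy above the reactant at its lowest located minimum at ωB97M-V/def2-TZVP//B3LYP-D3(BJ)/def2-SVP in the gas phase. Going from electronic energy to enthalpy at B3LYP-D3(BJ)/def2-SVP in the gas phase lowers the barrier, counted from the reactant at its lowest located minimum, by 1.2 kcal/mol. Free energy is the next kind to place, and here the step has an 18.7 kcal/mol barrier in free energy (harmonic, 1 atm) above the reactant at its lowest located minimum at ωB97M-V/def2-TZVP//B3LYP-D3(BJ)/def2-SVP in the gas phase. With the low modes handled after Grimme, the step has an 18.7 kcal/mol barrier in free energy (low modes after Grimme, 1 atm) above the reactant at its lowest located minimum at ωB97M-V/def2-TZVP//B3LYP-D3(BJ)/def2-SVP in the gas phase. Moving to the other standard state, the step has an 18.7 kcal/mol barrier in free energy (low modes after Grimme, 1 M) above the reactant at its lowest located minimum at ωB97M-V/def2-TZVP//B3LYP-D3(BJ)/def2-SVP in the gas phase.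

Now the starting point. The figures so far all stand on the reactant at its lowest located minimum. The path also has a minimum of its own at the reactant end, and that is a separate zero. The step then has a 19.3 kcal/mol barrier in electronic energy above the minimum at the reactant end of the path at ωB97M-V/def2-TZVP//B3LYP-D3(BJ)/def2-SVP in the gas phase.

Where does the step lead? The ring closure shows a reaction energy that comes to -20.5 kcal/mol in electronic energy between the minima at the two ends of the path at B3LYP-D3(BJ)/def2-SVP in the gas phase. The step shows a reaction energy that comes to -25.4 kcal/mol in electronic energy between the minima at the two ends of the path at ωB97M-V/def2-TZVP//B3LYP-D3(BJ)/def2-SVP in the gas phase.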